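Reading the groups straight off the drawing: `COC(=O)O[C:2]1=[C:9](C(F)(F)F)[C@H:7]2CC[C@@H:4]1[C:5]2=[O:1]>>COC(=O)O[C:2]1=[CH:4]CC[CH:7]=[C:9]1C(F)(F)F.[C-:5]#[O+:1]`. C2 carries the oxygen of a methyl carbonate group, C9 carries a trifluoromethyl group, and C2 and C9 share the ring double bond. Next door stand the two carbons where everything happens: C4 is bonded to C2, C7 is bonded to C9, and each of them has one hydrogen. Two methylene carbons link C4 to C7 along one side. The other link between them is a single atom, the ketone carbon C5, with O1 double-bonded to it and no carbon besides C4 and C7 attached. The reactant is this ketone with the carbonate and the trifluoromethyl group on its carbon-carbon double bond.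

Note to self on the changes: C7-C5 and C4-C5 break, and C5 leaves with O1 as carbon monoxide, the small product. In the same step C7-C9 rises to a double bond, C2-C4 rises to a double bond, C5-O1 rises to a triple bond, and C9-C2 drops to a single bond. The large product is a ring diene with one six-membered ring, now the only ring in the molecule. C4 and C7 have become alkene carbons, each bearing its one hydrogen.

A card (the numbers of one class's reactions, counted together) of this reaction's class rests on 33 reactions that we have computed ourselves; each is, as drawn, a cheletropic loss of carbon monoxide from a cyclic ketone to a diene; without exception they start from a 7-norbornenone with groups on both carbons of the double bond; each holds 15 to 19 non-hydrogen atoms in all. The level is ωB97M-V/def2-TZVP//B3LYP-D3(BJ)/def2-SVP in the gas phase, the energies are electronic, and a barrier counts from the minimum at the reactant end of the path. The card's barriers: median 38.1 kcal/mol; eight in ten from 35.6 kcal/mol to 39.3 kcal/mol. For a member left out, the estimate by the others' median lies 1.2 kcal/mol from its calculated barrier on the mean; it comes within two kcal/mol for 82% of the members. The card's estimate for this reaction, made without it, comes to 38.1 kcal/mol. The barrier that the calculation finds for this reaction is 36.7 kcal/mol. Of the card's barriers eight in ten fill a range, and this one lies inside it. At 1.4 kcal/mol too high, the estimate's miss is about as large as the card's mean error of 1.2 kcal/mol. For the two breaking bonds the card keeps two counts: one of the shorter and one of the longer in each reaction; at the saddle point, for the shorter breaking bond (C7-C5 here) the card's middle eight tenths run from 1.96 Å to 2.10 Å, the card's estimate is 2.05 Å, the calculated length 2.06 Å; for the longer breaking bond (C4-C5 here) the card's middle eight tenths run from 2.11 Å to 2.27 Å, the card's estimate is 2.16 Å, the calculated length 2.14 Å.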